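The cyanomethyl member is drawn as `[N-:4]=[N+:2]=[O:5].C/[CH:1]=[CH:7]\CC#N>>C[C@H:1]1[O:5][N:2]=[N:4][C@H:7]1CC#N`, and the formyl member as `[N-:4]=[N+:2]=[O:5].C/[CH:1]=[CH:7]\C=O>>C[C@H:1]1[O:5][N:2]=[N:4][C@H:7]1C=O`. Taken from left to right as drawn, each of the two reactions is a 1,3-dipolar cycloaddition of nitrous oxide to an alkene.

A single group separates the two members: C7 bears a cyanomethyl group in the cyanomethyl member and a formyl group in the formyl member. In both members the left-hand side holds two separate molecules: nitrous oxide, with its atoms in the chain N4, N2, O5, and an alkene whose double bond joins C1 and C7. The right-hand side holds one molecule, a ring of five atoms running C1, O5, N2, N4, C7. Two bonds stand there that the left-hand side does not have: O5-C1 and N4-C7 form. C1-C7 drops to a single bond, and O5-N2 drops to a single bond. No bond is gone altogether. The changed group sits directly on C7, an atom whose bonds change: on the left-hand side on a carbon of the double bond, on the right-hand side on the ring carbon bonded to N4.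

The structures of reactants and products were optimised once, at B3LYP-D3(BJ)/def2-SVP, and both levels use them; for both members the reaction energy is taken between the separate, relaxed molecules of the two sides, right-hand side less left-hand side; two reaction energies within 1.0 kcal/mol of each other are too close to call; otherwise the more negative one is named as the lower; neither the kind of energy nor the medium changes: each number is an electronic reaction energy in the gas phase. At B3LYP-D3(BJ)/def2-SVP, -8.6 kcal/mol is computed as the reaction energy of the cyanomethyl member, -2.1 kcal/mol as that of the formyl member: a difference of 6.5 kcal/mol, and the cyanomethyl member lies lower. The cyanomethyl member's reaction energy at B3LYP-D3(BJ)/def2-TZVP amounts to -4.8 kcal/mol, the formyl member's to 0.9 kcal/mol; the cyanomethyl member's reaction energy is the lower of the two, by 5.7 kcal/mol. The difference, the formyl member's reaction energy less the cyanomethyl member's, is itself a reaction energy: that of a formal exchange, the formyl member's reaction run forwards and the cyanomethyl member's run backwards. From B3LYP-D3(BJ)/def2-SVP to B3LYP-D3(BJ)/def2-TZVP, +3.8 kcal/mol is the shift of the cyanomethyl member's reaction energy and +3.0 kcal/mol that of the formyl member's; the difference between the two changes by 0.8 kcal/mol, from +6.5 kcal/mol to +5.7 kcal/mol. In this class, where 245 pairs of 216 reactions are counted, 0.4 kcal/mol is the median size of a difference's change, 3.9 kcal/mol that of a reaction energy's shift; in eight pairs out of ten the change is 0.8 kcal/mol or less; 179 pairs can be ranked at B3LYP-D3(BJ)/def2-SVP, and at B3LYP-D3(BJ)/def2-TZVP the ranking is unchanged in 162, reversed in none and lost, as too close, in 17; this pair was itself counted for the class. On a further pair from this class, the difference at B3LYP-D3(BJ)/def2-TZVP can be put equal to the one at B3LYP-D3(BJ)/def2-SVP, a rule that is off by 0.8 kcal/mol or less eight times out of ten; of the 179 ranked pairs the ranking survives in 162; for a single reaction energy the median shift is 3.9 kcal/mol: at least twice a difference's 0.4 kcal/mol; agreement between the two settings is counted; the accuracy of either level is a separate matter. For this pair the rule is off by 0.8 kcal/mol, a miss within the 0.8 kcal/mol that covers eight pairs in ten; and the cyanomethyl member keeps the lower reaction energy from B3LYP-D3(BJ)/def2-SVP to B3LYP-D3(BJ)/def2-TZVP.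

How often such an estimate holds was counted on some computed cases of the class; for further cases it may hold less often.

The reaction energies are better taken from ωB97M-V/def2-TZVP, which on the same geometries gives -13.3 kcal/mol for the cyanomethyl member and -8.7 kcal/mol for the formyl member. In electronic energy the step for the formyl member is therefore downhill, not uphill.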